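Question: follow the reaction `[CH2:6]=[O+:4][O-:5].c1ccc(C[CH:8]=[CH2:7])cc1>>c1ccc(C[C@H:8]2[CH2:6][O:4][O:5][CH2:7]2)cc1` along its path and give the place and height of its transition state.

Answer. In `[CH2:6]=[O+:4][O-:5]` the chain of three heavy atoms runs C6, O4, O5. C6 is a methylene end carrying two hydrogens and is double-bonded to O4, the middle atom, which bears the formal positive charge. O5 bears the formal negative charge and has O4 as its one neighbour. In `[CH2:7]=[CH:8]Cc1ccccc1` the double bond joins C7, a methylene end with two hydrogens, to C8, which carries one hydrogen and the benzyl group. The phenyl ring of that group stands one carbon away from C8, and none of its atoms carries a label.

Each end of the chain meets one carbon of the double bond: C6 meets C8, and O5 meets C7. Two bonds form, C6-C8 and O5-C7. C6-O4 drops to a single bond, and so does C8-C7. The product `c1ccc(C[CH:8]2[CH2:6][O:4][O:5][CH2:7]2)cc1` holds a five-membered ring of three carbon atoms and two adjacent oxygen atoms. The ring runs C8, C6, O4, O5, C7 and back to C8, with the benzyl group on C8, and the drawing of the product shows no formal charges.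

The step drawn here, read from left to right, is a 1,3-dipolar cycloaddition of a carbonyl oxide to an alkene.

The structures leave open the place and the height of the transition state, and for those the calculation takes over. Barriers are counted from the complex of the two partners; unless something else is named they are given in electronic energy, in the gas phase, at B3LYP-D3(BJ)/def2-SVP. The charges are IAO charges and the bond orders are of Wiberg's kind, in the IAO basis. The transition state found for this step has the endo shape, with benzyl as the reference group.

The atom pairs to watch are C6 with C8 and O5 with C7. At 26% of the stretch of the path in which the bonds change the electronic energy at B3LYP-D3(BJ)/def2-SVP in the gas phase is 2.3 kcal/mol above the complex of the two partners, with C6-C8 at 2.46 Å (bond order 0.20), O5-C7 at 2.40 Å (0.18).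

Where does the transition state lie? The transition state lies at 29% of the stretch of the path in which the bonds change.

How far have the bond changes come there? Judged by how far the bond changes have come at the transition state, 20% on average (under 40% early, over 60% late), the transition state is early; the per cent of the stretch says where it lies on the way, which is another measure.

How high does the transition state stand? The calculation gives a barrier of 2.4 kcal/mol in electronic energy above the complex of the two partners at B3LYP-D3(BJ)/def2-SVP in the gas phase, beside a barrier of 4.3 kcal/mol in electronic energy above the complex of the two partners at ωB97M-V/def2-TZVP//B3LYP-D3(BJ)/def2-SVP in the gas phase. The path has a single stage.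

The pairs C6 with C8 and O5 with C7 come up once more. At 73% of the stretch of the path in which the bonds change the electronic energy at B3LYP-D3(BJ)/def2-SVP in the gas phase is 19.1 kcal/mol below the complex of the two partners, with C6-C8 at 1.84 Å (bond order 0.80), O5-C7 at 1.91 Å (0.70). The point at 73% of that stretch is not the path's end: its energy stands 40.0 kcal/mol above the minimum at the product end of the path. The step as a whole has a -59.1 kcal/mol reaction energy in electronic energy between the minima at the two ends of the path at B3LYP-D3(BJ)/def2-SVP in the gas phase.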